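`COC(OC)[C:5]1=[CH:1][CH:4]=[CH:8][C:3](C)(C)[S:6]1`

Let us stand at the board and start with what hangs on the ring. There is one sulfur, S6, and it has two carbon neighbours. On one side sits C3, a saturated ring carbon that carries two methyl groups and is also bonded to C8. On the other side sits C5, a ring carbon with a double bond to C1 and a dimethoxymethyl group as its substituent: one carbon holding one hydrogen and two methoxy groups. C1, C4 and C8 each carry one hydrogen, and the other ring double bond joins C4 and C8. The ring has six atoms. Here is the whole step as drawn, with the reacting atoms labelled: `COC(OC)[C:5]1=[CH:1][CH:4]=[CH:8][C:3](C)(C)[S:6]1>>COC(OC)[C:5](/[CH:1]=[CH:4]\[CH:8]=[C:3](C)C)=[S:6]`. As drawn, from left to right, this step is a six-electron ring opening of a 2H-thiopyran, in which the bond from sulfur to the saturated ring carbon breaks, to an open-chain thiocarbonyl compound with a cis middle double bond.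

Now we read the drawing from left to right. S6-C3 breaks, and it is the one bond that does so; no atoms become joined that were apart on the left. S6-C5 rises to a double bond, the thiocarbonyl group on the right. C3-C8 rises to a double bond, and so does C4-C1. C8-C4 drops to a single bond, and C1-C5 drops to a single bond. On the right, the two methyl groups stay on C3, now at the end of the chain, and the dimethoxymethyl group stays on C5. The middle double bond of the chain, C4-C1, is drawn cis. What the drawing leaves open is where along the path the ring gives way and what that costs.

We need two conventions on the board. What follows is electronic energy at B3LYP-D3(BJ)/def2-SVP in the gas phase wherever nothing else is named, with each barrier counted from the minimum at the reactant end of the path. By bond order is meant the Wiberg bond order in the IAO basis, by charge the IAO charge.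

We put a finger on S6-C3 and read along the path: the point at 26% of the stretch of the path in which the bonds change has an electronic energy at B3LYP-D3(BJ)/def2-SVP in the gas phase of 15.0 kcal/mol above the minimum at the reactant end of the path, with 2.20 Å for S6-C3 (bond order 0.78). Where does S6-C3 reach the midpoint of its change? S6-C3 has made half of its change by 54% of the stretch of the path in which the bonds change. Where does the transition state lie? 73% of that stretch lies before the transition state. How high does it stand? The climb to it comes out as a barrier of 24.6 kcal/mol at B3LYP-D3(BJ)/def2-SVP in the gas phase, in electronic energy, above the minimum at the reactant end of the path. Next to that stands a barrier of 32.8 kcal/mol at ωB97M-V/def2-TZVP//B3LYP-D3(BJ)/def2-SVP in the gas phase, in electronic energy, above the minimum at the reactant end of the path. And how far has S6-C3 gone at that saddle point? At the transition state the breaking bond stands at 76% of its change in bond order; under 40% counts as early and over 60% as late, so it is late; the per cent of the stretch measures something else, the place on the way.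

Again we read S6-C3: the point at 76% of the stretch of the path in which the bonds change has an electronic energy at B3LYP-D3(BJ)/def2-SVP in the gas phase of 24.5 kcal/mol above the minimum at the reactant end of the path, with 2.70 Å for S6-C3 (bond order 0.24). The point at 76% of that stretch is not the path's end: its energy stands 5.3 kcal/mol above the minimum at the product end of the path. The calculation gives the step a 19.2 kcal/mol reaction energy at B3LYP-D3(BJ)/def2-SVP in the gas phase, in electronic energy, between the minima at the two ends of the path.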